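Start with the azide `C=C[N:2]=[N+:5]=[N-:4]`. A vinyl group sits on N2, and the chain of three nitrogens runs on through N5 to N4, which bears no substituent. As drawn, N5 carries the positive formal charge and N4 the negative one. The partner is the alkyne `c1cc([C:7]#[CH:9])co1`. Its carbon C7 bears a furan ring, while C9 bears only a hydrogen. Each end of the azide can meet either end of the triple bond.

Which bonds does each way of meeting make? One route is drawn as `C=C[N:2]=[N+:5]=[N-:4].c1cc([C:7]#[CH:9])co1>>C=C[n:2]1[n:5][n:4][cH:9][c:7]1-c1ccoc1`. Here N2-C7 forms and N4-C9 forms, and this route is called the substituted carbon at substituted nitrogen path. The rival route is drawn as `C=C[N:2]=[N+:5]=[N-:4].c1cc([C:7]#[CH:9])co1>>C=C[n:2]1[n:5][n:4][c:7](-c2ccoc2)[cH:9]1`. Now N2-C9 forms and N4-C7 forms, and this route is called the substituted carbon at terminal nitrogen path. Both routes close a five-membered ring, and they end in different products, `C=C[n:2]1[n:5][n:4][cH:9][c:7]1-c1ccoc1` and `C=C[n:2]1[cH:9][c:7](-c2ccoc2)[n:4][n:5]1`. In the former, the vinyl group and the furan ring stand on neighbouring ring atoms. In the latter, C9 lies between N2 and C7.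

What should the structures alone lead one to expect? The forecaster reasoned that N2 would be the nucleophilic end of the azide and that N4 would be the electrophilic end. It reasoned that the exposed terminus C9 would be the electron-poor carbon of the alkyne, which is probably mistaken, since the furan ring should make C9 the more electron-rich carbon. The forecaster expected that C7 would best carry developing positive character through conjugation with the furan ring. On the substituted carbon at terminal nitrogen path, by the forecaster's premise about C9, the orbitals should match at both new bonds. The forecaster expected that the vinyl group and the furan ring would sit uncomfortably close on the rival path, with mismatched orbitals as well. The forecaster expected that the substituted carbon at terminal nitrogen path would have the lower barrier.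

Unless something else is named, barriers are counted from the separated molecules and given in electronic energy, in the gas phase, at ωB97M-V/def2-TZVP//B3LYP-D3(BJ)/def2-SVP. The blind forecast that the substituted carbon at terminal nitrogen path would have the lower barrier does not hold: the barrier in electronic energy above the separated molecules at ωB97M-V/def2-TZVP//B3LYP-D3(BJ)/def2-SVP in the gas phase on the substituted carbon at terminal nitrogen path, 20.6 kcal/mol, and that on the substituted carbon at substituted nitrogen path, 20.2 kcal/mol, are about the same.

How far apart do the two rival saddle points stand? The barrier in electronic energy above the separated molecules at ωB97M-V/def2-TZVP//B3LYP-D3(BJ)/def2-SVP in the gas phase of the substituted carbon at substituted nitrogen path and that of the substituted carbon at terminal nitrogen path lie 0.4 kcal/mol apart, which counts as about the same. The substituted carbon at substituted nitrogen path and the substituted carbon at terminal nitrogen path lie too close to name a winner.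

Now each transition state can be opened up, bond by bond and atom by atom. For what comes, the charges are IAO charges and the bond orders are of Wiberg's kind, in the IAO basis, at B3LYP-D3(BJ)/def2-SVP. Where do the saddle points lie along their paths? The transition state is early in both paths.

Take the substituted carbon at terminal nitrogen path, with its two new bonds to the ring. N2-C9 stands at 22% of its change in bond order at the transition state of the substituted carbon at terminal nitrogen path, and N4-C7 stands at 22% of its change in bond order. N2-C9 and N4-C7 are about equally far along at the transition state of the substituted carbon at terminal nitrogen path.

Turn then to the substituted carbon at substituted nitrogen path, where the same atoms pair the other way round. N2-C7 stands at 19% of its change in bond order at the transition state of the substituted carbon at substituted nitrogen path, and N4-C9 stands at 25% of its change in bond order.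

What do the two ends of the azide carry at these saddle points? The charge on N2 at the transition state of the substituted carbon at substituted nitrogen path, -0.19 e, is more negative than that at the transition state of the substituted carbon at terminal nitrogen path, -0.16 e. At the far end of the nitrogen chain, the charge on N4 at the transition state of the substituted carbon at terminal nitrogen path, -0.15 e, and that at the transition state of the substituted carbon at substituted nitrogen path, -0.13 e, are about the same.

The two carbons of the alkyne come next. The substituted carbon at terminal nitrogen path shows -0.04 e on C7 at the transition state of the substituted carbon at terminal nitrogen path, beside -0.18 e on C9. The substituted carbon at substituted nitrogen path shows 0.00 e on C7 at the transition state of the substituted carbon at substituted nitrogen path, beside -0.21 e on C9.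

What lies at the end of each path, once the ring has closed? The reaction energy in electronic energy between the separate, relaxed molecules of the two sides at ωB97M-V/def2-TZVP//B3LYP-D3(BJ)/def2-SVP in the gas phase on the substituted carbon at substituted nitrogen path, -70.7 kcal/mol, is higher than that on the substituted carbon at terminal nitrogen path, -72.3 kcal/mol.

One further pair of barriers remains to be set beside the first. The barrier in electronic energy above the separated molecules at B3LYP-D3(BJ)/def2-SVP in the gas phase on the substituted carbon at terminal nitrogen path, 14.2 kcal/mol, and that on the substituted carbon at substituted nitrogen path, 13.8 kcal/mol, are about the same.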